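`[NH:1]=[CH2:8].[CH:3]#[CH:6]`

One bond has to be made and none has to be broken: N1-C6 forms, joining the nitrogen of `[NH:1]=[CH2:8]` to one carbon of `[CH:3]#[CH:6]`. The whole step is `[NH:1]=[CH2:8].[CH:3]#[CH:6]>>[H]/[C-:3]=[CH:6]/[NH+:1]=[CH2:8]`.

What does the drawing leave behind? In `[H]/[C-:3]=[CH:6]/[NH+:1]=[CH2:8]` the nitrogen N1 carries a formal positive charge and keeps its drawn double bond to the methylene carbon C8. The carbon C3 at the other end of the former alkyne carries a formal negative charge. C6-C3 drops to a double bond as drawn. Two neutral molecules thus become one chain with separated formal charges.

How high is the saddle point that lies between the two molecules and this chain? An energy needs a convention, and here the level is B3LYP-D3(BJ)/def2-SVP in the gas phase and the energies are given in electronic energy, unless something else is named; a barrier is counted from the separated molecules. The saddle point and the minima on both sides were optimised there, and every other level named below is a single point on those structures. At the geometry's own level the calculation finds a 26.4 kcal/mol barrier in electronic energy above the separated molecules at B3LYP-D3(BJ)/def2-SVP in the gas phase.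

What does the number become at the level whose name differs only in the missing dispersion term? The single points yield a 29.0 kcal/mol barrier in electronic energy above the separated molecules at B3LYP/def2-SVP//B3LYP-D3(BJ)/def2-SVP in the gas phase. Against the geometry's own level, going from B3LYP-D3(BJ)/def2-SVP to B3LYP/def2-SVP//B3LYP-D3(BJ)/def2-SVP, in electronic energy in the gas phase, raises the barrier, counted from the separated molecules, by 2.7 kcal/mol.

What does the remaining level, which differs from the geometry's own in both parts of its name, make of the same step? Here the result is a 31.2 kcal/mol barrier in electronic energy above the separated molecules at ωB97M-V/def2-TZVP//B3LYP-D3(BJ)/def2-SVP in the gas phase. Set against the starting value, going from B3LYP-D3(BJ)/def2-SVP to ωB97M-V/def2-TZVP//B3LYP-D3(BJ)/def2-SVP, in electronic energy in the gas phase, raises the barrier, counted from the separated molecules, by 4.8 kcal/mol.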